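I start at the reactant end, where every bond still stands as drawn. The step, with labels on the reacting atoms, is `Cl[C:2]#[N+:5][N-:3]c1ccccc1.CO/[CH:8]=[CH:4]/C>>CO[C@H:8]1[N:3](c2ccccc2)[N:5]=[C:2](Cl)[C@@H:4]1C`. As drawn, from left to right, this step is a 1,3-dipolar cycloaddition of a nitrile imine to an alkene. I read the left partner from end to end. C2 carries the chlorine and is triply bonded to N5. N5 holds a formal plus charge. N3 is bonded to N5, holds a formal minus charge and carries the phenyl ring. Now the right partner. C4 and C8 are joined by a double bond. C8 carries the methoxy group. C4 carries the methyl group. Next I read the product side. C2 is now bonded to C4. N3 is now bonded to C8. Two bonds form, then: C2-C4 and N3-C8. C4-C8 drops to a single bond, and C2-N5 drops from a triple to a double bond. The drawn product holds a five-membered ring with two nitrogen atoms side by side. The chlorine stays on C2, the phenyl ring on N3, the methoxy group on C8 and the methyl group on C4. That is my inventory of the atoms. The path itself lies beyond the drawing, so I turn to the calculation.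

I fix two conventions. For energies, unless the sentence names something else, read every energy as electronic energy at B3LYP-D3(BJ)/def2-SVP in the gas phase and every barrier as measured from the complex of the two partners. For bonds, the bond orders are of Wiberg's kind, in the IAO basis.

I look at the pair C2 and C4, and at the pair N3 and C8. Once 1% of the stretch of the path in which the bonds change lies behind, the electronic energy at B3LYP-D3(BJ)/def2-SVP in the gas phase has come to 7.1 kcal/mol above the complex of the two partners; C2-C4 measures 2.67 Å (bond order 0.07), N3-C8 measures 2.83 Å (0.04).

Where does the transition state lie? 15% of the stretch of the path in which the bonds change lies before the transition state. I want the height of that pass. The calculation finds a barrier of 8.2 kcal/mol at B3LYP-D3(BJ)/def2-SVP in the gas phase, in electronic energy, above the complex of the two partners. Beside it stands a barrier of 10.1 kcal/mol at ωB97M-V/def2-TZVP//B3LYP-D3(BJ)/def2-SVP in the gas phase, in electronic energy, above the complex of the two partners.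

How far have the bond changes come at the transition state? Judged by how far the bond changes have come at the transition state, 15% on average (under 40% early, over 60% late), the transition state is early; the per cent of the stretch says where it lies on the way, which is another measure.

Do C2-C4 and N3-C8 change together or one after the other? Along the path N3-C8 lags behind C2-C4. C2-C4 has made half of its change by 29% of the stretch of the path in which the bonds change, and N3-C8 has made half of its change by 64% of that stretch. The path runs in one stage.

Now the same two pairs again, C2 with C4 and N3 with C8. Once 99% of the stretch of the path in which the bonds change lies behind, the electronic energy at B3LYP-D3(BJ)/def2-SVP in the gas phase has come to 41.1 kcal/mol below the complex of the two partners; C2-C4 measures 1.51 Å (bond order 0.97), N3-C8 measures 1.60 Å (0.87). From the point at 99% of that stretch the energy has 22.3 kcal/mol yet to fall to the minimum at the product end of the path. The calculation gives a -63.4 kcal/mol reaction energy at B3LYP-D3(BJ)/def2-SVP in the gas phase, in electronic energy, between the minima at the two ends of the path. For steps of this kind the more reliable ωB97M-V/def2-TZVP puts the reaction energy about 7 kcal/mol lower than B3LYP-D3(BJ)/def2-SVP does, which would make it about -70 kcal/mol for this step.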